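The forecaster had the drawn structures, the bonds that change, the level, the medium and the question in front of it, and it had no number from the calculation. The step as drawn: `N#Cc1ccc(-[n:1]2[n:2][c:6](-c3ccccc3)[o:8][c:5]2=O)cc1>>N#Cc1ccc([N-:1][N+:2]#[C:6]c2ccccc2)cc1.O=[C:5]=[O:8]`. As drawn, from left to right, this step is a loss of carbon dioxide from a 1,3,4-oxadiazol-2(3H)-one to a nitrile imine.

Reading the left side first: it holds a five-membered ring. The ring runs N1, N2, C6, O8, C5 and back to N1. C5 carries the exocyclic oxygen, C6 carries the phenyl group, and N1 carries the aryl group with the cyano group in its para position. On the right side, C6-O8 and N1-C5 are gone, so the ring is open. C5 leaves with O8 and its exocyclic oxygen as carbon dioxide, and C5-O8 rises to a double bond. N1, N2 and C6 stay behind as a chain, with a formal minus on N1, a formal plus on N2, and a triple bond drawn between N2 and C6.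

The forecaster reasoned that the cost would depend on how much of the two sigma bonds would have to go before the second carbon-oxygen double bond and the nitrogen-carbon triple bond could repay it. It expected the phenyl group on C6 and the aryl group on N1 to help. The forecaster reasoned that a stable ring would be traded for a high-energy dipole, and it expected a strongly endothermic step. It guessed a figure for the barrier from these considerations.

The forecaster thought of C6-O8 as an ether-type bond to a carbon already partly double-bonded to N2. It expected that bond to be the more advanced of the two at the transition state. The forecaster argued that N1-C5 would resist lengthening because of its amide character, and it expected that bond to trail. It guessed a length for each. The forecaster reasoned that the transition state of such a step should resemble the products. It judged the transition state to be late, with both bonds expected to have moved a long way from their starting values.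

Energies come first on the calculation's side. What follows is electronic energy at B3LYP-D3(BJ)/def2-TZVP on geometries from B3LYP-D3(BJ)/def2-SVP in the gas phase wherever nothing else is named, with each barrier counted from the reactant at its lowest located minimum. Between the two sides stands a reaction energy of 34.3 kcal/mol in electronic energy between the separate, relaxed molecules of the two sides at B3LYP-D3(BJ)/def2-TZVP//B3LYP-D3(BJ)/def2-SVP in the gas phase. Next, the climb to the saddle point. With the saddle point and the minima on both sides kept as optimised at B3LYP-D3(BJ)/def2-SVP, the barrier in electronic energy above the reactant at its lowest located minimum in the gas phase comes to 52.5 kcal/mol at B3LYP-D3(BJ)/def2-SVP, 59.1 kcal/mol at PBE0-D3(BJ)/def2-SVP, 57.5 kcal/mol at PBE0-D3(BJ)/def2-TZVP, 59.1 kcal/mol at ωB97M-V/def2-TZVP and 49.5 kcal/mol at B3LYP-D3(BJ)/def2-TZVP. For the height of that climb, the blind forecast of 40.0 kcal/mol for the barrier in electronic energy above the reactant at its lowest located minimum at B3LYP-D3(BJ)/def2-TZVP//B3LYP-D3(BJ)/def2-SVP in the gas phase was 9.5 kcal/mol too low.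

Now the geometry, one bond at a time. The optimised ring has a C6-O8 distance of 1.36 Å at the reactant end of the path, and the saddle point has a C6-O8 distance of 2.27 Å at the transition state. The forecast of 2.05 Å for C6-O8 was 0.22 Å too short. N1-C5 is the next bond to ask about. The ring has an N1-C5 distance of 1.39 Å at the reactant end of the path, and the saddle point has an N1-C5 distance of 1.79 Å at the transition state. Over at this bond, the forecast of 1.85 Å for N1-C5 was 0.06 Å too long, which counts as a hit.

That leaves the look of the saddle point as a whole. By bond order is meant the Wiberg bond order in the IAO basis, by charge the IAO charge, at B3LYP-D3(BJ)/def2-SVP. The structure has a bond order of 0.16 for C6-O8 at the transition state and a bond order of 0.50 for N1-C5. C6-O8 has covered 85% of the way to its product bond order, and N1-C5 has covered 55% of the way to its product bond order. The two breaking bonds have made 70% of their change in bond order on average. The blind forecast that the transition state would be late holds: this is a late transition state. On the same geometries the more reliable ωB97M-V/def2-TZVP gives this step a reaction energy of +46.5 kcal/mol.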